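The reactant `C[C@@H](O)[CH2:3][C:4]([NH2:6])=[O:1]` is a primary amide. Its carbonyl carbon C4 carries the oxygen O1 and the amino nitrogen N6, and it is joined to the methylene carbon C3. On the other side of C3 sits a carbon that bears a hydroxyl group and a methyl group. With labels the step is written `C[C@@H](O)[CH2:3][C:4](=[O:1])[NH2:6]>>[H]/[N:6]=[C:4]1\[O:1][C@H:3]1[C@@H](C)O.[H][H]`.

Which bonds must change? C3-H3 breaks and N6-H6 breaks. The two freed hydrogens join, so H3-H6 forms and dihydrogen leaves. C3-O1 forms, which closes a ring of three atoms out of C3, C4 and O1. In the drawn product C4-O1 drops to a single bond and C4-N6 rises to a double bond. The reacting atoms make up a ring of six atoms at the transition state. The hydroxyl and methyl groups take no part in the drawn changes.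

What would one expect from the structures alone? The forecaster reasoned that neither hydrogen has any tendency to leave, and it reasoned that the two bonds to hydrogen are not lined up for such a loss. The forecaster thought that a small ring with a double bond outside it would be costly, and that the stabilisation of the amide would be given up. It therefore expected a very high barrier. On the sequence, the forecaster pictured H3 as the hydridic partner and H6 as the protic one. It expected dihydrogen to be built at the outset, so that an electron pair left on C3 would then swing onto O1 to close the ring, but this electron flow is mistaken: a hydridic H3 takes the pair with it, so O1 would have to give a pair to C3. The forecaster judged the step to be strongly endothermic, so it expected a transition state that resembles the product. The forecaster reasoned that hydrogen transfer and ring closure would be distinct motions, so the path should run in two stages through one saddle point.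

Two conventions are needed for the path: the level is B3LYP-D3(BJ)/def2-SVP in the gas phase and the energies are given in electronic energy, unless something else is named; a barrier is counted from the minimum at the reactant end of the path, and bond orders are Wiberg bond orders in the IAO basis.

Where do the four bonds stand on the way up? The place to look is the pair of hydrogens between C3 and N6, and the gap from C3 to O1. The calculation gives that at 27% of the stretch of the path in which the bonds change the electronic energy at B3LYP-D3(BJ)/def2-SVP in the gas phase is 101.0 kcal/mol above the minimum at the reactant end of the path, with H3-H6 at 0.95 Å (bond order 0.46), C3-O1 at 2.11 Å (0.21), C3-H3 at 1.62 Å (0.39), N6-H6 at 1.55 Å (0.34).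

Where is the top? According to the calculation, the transition state lies at 39% of the stretch of the path in which the bonds change. On its character: the blind forecast that the transition state would be late holds: judged by how far the bond changes have come, the transition state is late.

How high is it? The calculation gives a barrier of 104.7 kcal/mol in electronic energy above the minimum at the reactant end of the path at B3LYP-D3(BJ)/def2-SVP in the gas phase. A second functional on the same geometries gives a barrier of 109.1 kcal/mol in electronic energy above the minimum at the reactant end of the path at ωB97M-V/def2-TZVP//B3LYP-D3(BJ)/def2-SVP in the gas phase. On the height: the blind forecast of 115.0 kcal/mol for the barrier in electronic energy above the minimum at the reactant end of the path at B3LYP-D3(BJ)/def2-SVP in the gas phase came out 10.3 kcal/mol too high.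

In what order do the bonds change? For the two bonds to hydrogen, along the path N6-H6 and C3-H3 change together. For the ring closure, along the path C3-O1 lags behind H3-H6. On the sequence: the blind forecast that N6-H6 would change before C3-O1 along the path holds: along the path N6-H6 changes before C3-O1.

Does the path fall into separate parts? On its shape: the forecast that the path would run in two stages does not hold: along the path the bonds change in one stage.

What remains to be seen near the product end? The departing dihydrogen and the closing ring are the things to look at, and the calculation gives that at 94% of the stretch of the path in which the bonds change the electronic energy at B3LYP-D3(BJ)/def2-SVP in the gas phase is 89.4 kcal/mol above the minimum at the reactant end of the path, with H3-H6 at 0.76 Å (bond order 0.96), C3-O1 at 1.82 Å (0.72), C3-H3 at 2.50 Å (0.01), N6-H6 at 2.27 Å (0.02).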